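A: On seeing `C[C:2]1=N[CH:8]=[CH:1][C:7]1=O` go to `CC1=NC1C=C=O`, the forecaster thought of a ring contraction that would push the carbonyl carbon out of the ring.

B: Let us read the drawing before the reasoning. What is given?

A: The reactant is a ring of five atoms: C2 carries the methyl group and a double bond to nitrogen, the nitrogen is joined to C8, then come C1 and the carbonyl carbon C7, which is joined back to C2. In the step C7-C2 breaks and C2-C8 forms. Nitrogen, C2 and C8 end up as a ring of three atoms, and C1 and C7 hang from C8 as a side chain in which C7 has double bonds to both C1 and oxygen. Here it is with labels: `C[C:2]1=N[CH:8]=[CH:1][C:7]1=O>>C[C:2]1=N[CH:8]1[CH:1]=[C:7]=O`.

B: And what did the forecaster make of the two ends?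

A: The forecaster judged the five-membered ring to be the comfortable side. It thought that the small ring next to the cumulated side chain would be costly to build. The forecaster reasoned that the methyl group on C2 and the oxygen on C7 would help somewhat, but that neither would make up for that cost.

B: How did it get from there to the transition state?

A: The forecaster inferred that such a climb should put the transition state late, close in look to the product. It expected C2-C8 to be closed in good part by then, yet still longer than in the finished small ring. It expected C7-C2 to be stretched well beyond an ordinary single bond.

B: And the barrier?

A: The forecaster argued that the barrier should hold the whole cost of the reaction and, on top, the barrier of the reverse ring closure. It assumed that this reverse barrier would be small.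

B: Good, now the calculation. Start with geometry. Which atoms take part at the saddle point?

A: C2, C7, C1 and C8, a ring of four reacting atoms. For the course of the path, the path has a single stage.

B: The new bond, then.

A: The optimised saddle point has C2-C8 measuring 1.72 Å at the transition state, against C2-C8 measuring 1.45 Å at the product end of the path. On that distance, the blind forecast of 1.92 Å for C2-C8 at the transition state came out 0.20 Å too long.

B: And the bond that opens?

A: It starts with C7-C2 measuring 1.55 Å at the reactant end of the path, and the saddle point shows C7-C2 measuring 2.11 Å at the transition state. The forecast of 2.20 Å for C7-C2 came out 0.09 Å too long, which counts as a hit.

B: Lengths are one gauge. How far have the bonds come in bond order?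

A: A word on the scheme: bond orders are Wiberg bond orders in the IAO basis and charges are IAO charges, at B3LYP-D3(BJ)/def2-SVP. The calculation finds a bond order of 0.57 for C2-C8 at the transition state and a bond order of 0.31 for C7-C2.

B: What of the two bonds of the side chain?

A: There the saddle point carries a bond order of 1.49 for C7-C1 and a bond order of 1.17 for C8-C1.

B: Put as a share of the whole change?

A: C2-C8 has made 58% of its change in bond order, and C7-C2 has made 66% of its change in bond order. On average the two forming and breaking bonds stand at 62% of their change in bond order.

B: Where on the path does that place the saddle point?

A: The blind forecast that the transition state would be late holds: this is a late transition state.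

B: Do the carbon atoms change their charge on the way?

A: C2 goes from 0.15 e on C2 at the reactant end of the path to 0.11 e on C2 at the transition state. C7 goes from 0.34 e on C7 at the reactant end of the path to 0.37 e on C7 at the transition state.

B: Now the energies. Under which convention?

A: For all of them, the level is M06-2X/def2-TZVP//B3LYP-D3(BJ)/def2-SVP in the gas phase and the energies are given in electronic energy, unless something else is named; a barrier is counted from the minimum at the reactant end of the path. The two ends of the path are separated by a reaction energy of 29.2 kcal/mol in electronic energy between the minima at the two ends of the path at M06-2X/def2-TZVP//B3LYP-D3(BJ)/def2-SVP in the gas phase.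

B: How high is the climb, and does the choice of functional move it?

A: Two other functionals come in here: one yields a 70.6 kcal/mol barrier in electronic energy above the minimum at the reactant end of the path at B3LYP-D3(BJ)/def2-SVP in the gas phase. The other yields a 70.9 kcal/mol barrier in electronic energy above the minimum at the reactant end of the path at ωB97M-V/def2-TZVP//B3LYP-D3(BJ)/def2-SVP in the gas phase.

B: And the one that the forecast was asked about?

A: The calculation gives a 69.4 kcal/mol barrier in electronic energy above the minimum at the reactant end of the path at M06-2X/def2-TZVP//B3LYP-D3(BJ)/def2-SVP in the gas phase. As to the height, the blind forecast of 47.0 kcal/mol for the barrier in electronic energy above the minimum at the reactant end of the path at M06-2X/def2-TZVP//B3LYP-D3(BJ)/def2-SVP in the gas phase came out 22.4 kcal/mol too low. At this level the reverse barrier, counted from the product end of the path, is higher than the small one that the forecaster assumed.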